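In `COC(=O)[C:8](C)=[N+:4]=[N-:6]` the diazo carbon C8 carries a methyl group and the ester group. In `C[C:3](C)=[N:2]C(F)(F)F` the imine carbon C3 carries two methyl groups, and the imine nitrogen N2 carries the trifluoromethyl group. The two molecules meet in `COC(=O)[C:8](C)=[N+:4]=[N-:6].C[C:3](C)=[N:2]C(F)(F)F>>COC(=O)[C@@:8]1(C)[N:4]=[N:6][N:2](C(F)(F)F)[C:3]1(C)C`.

What changes between these two ends? Two new bonds form, C8-C3 and N6-N2. C8-N4 drops to a single bond, and C3-N2 drops to a single bond. The product `COC(=O)[C@@]1(C)N=NN(C(F)(F)F)C1(C)C` holds a ring of five atoms. As drawn, from left to right, this step is a 1,3-dipolar cycloaddition of a diazo compound to an imine.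

How high is the barrier of this step, and what does a single figure for it mean? Any such figure needs a kind of energy, a zero, a level and a medium. Here the convention is plain: unless something else is named, barriers are counted from the separated molecules and given in electronic energy, in the gas phase, at ωB97M-V/def2-TZVP//B3LYP-D3(BJ)/def2-SVP. On that footing, the calculation gives a barrier of 18.9 kcal/mol above the separated molecules, in electronic energy at ωB97M-V/def2-TZVP//B3LYP-D3(BJ)/def2-SVP in the gas phase.

Is the pair of separated molecules the one possible starting point of the count? The two partners can also form a complex, and the path can be counted from there. The same saddle point then has a barrier of 25.9 kcal/mol above the complex of the two partners, in electronic energy at ωB97M-V/def2-TZVP//B3LYP-D3(BJ)/def2-SVP in the gas phase.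

How far apart do these two zeros lie? Counted from the complex of the two partners the barrier in electronic energy at B3LYP-D3(BJ)/def2-SVP in the gas phase is 9.3 kcal/mol higher than counted from the separated molecules. The depth of the complex is no sharp number here: in a double-zeta basis close partners borrow each other's basis functions, and that lowers both the complex and the transition state by a few kcal/mol against the separated molecules.

What becomes of the figure when the geometries stay as they are and the energy alone is taken anew? The barrier in electronic energy above the separated molecules in the gas phase, always with the saddle point and the minima on both sides as optimised at B3LYP-D3(BJ)/def2-SVP, comes to 16.0 kcal/mol at B3LYP-D3(BJ)/def2-SVP, 21.7 kcal/mol at B3LYP-D3(BJ)/def2-TZVP, 17.4 kcal/mol at M06-2X/6-311+G(d,p), 19.9 kcal/mol at PBE0-D3(BJ)/def2-TZVP and 18.9 kcal/mol at ωB97M-V/def2-TZVP.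

How does each of these stand against the level of the geometries themselves? The first comparison stays with the same functional: from B3LYP-D3(BJ)/def2-SVP to B3LYP-D3(BJ)/def2-TZVP//B3LYP-D3(BJ)/def2-SVP the barrier, counted from the separated molecules, rises by 5.7 kcal/mol; both barriers are in electronic energy in the gas phase. The second brings in another functional and basis set: from B3LYP-D3(BJ)/def2-SVP to M06-2X/6-311+G(d,p)//B3LYP-D3(BJ)/def2-SVP the barrier, counted from the separated molecules, rises by 1.4 kcal/mol; both barriers are in electronic energy in the gas phase. Third, from B3LYP-D3(BJ)/def2-SVP to PBE0-D3(BJ)/def2-TZVP//B3LYP-D3(BJ)/def2-SVP the barrier, counted from the separated molecules, rises by 3.9 kcal/mol; both barriers are in electronic energy in the gas phase.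

Does a surrounding medium move the figure? Acetonitrile comes in two models, and the first goes like this: at B3LYP-D3(BJ)/def2-SVP, in electronic energy, a conductor-like polarizable continuum model of acetonitrile in place of the gas phase raises the barrier, counted from the separated molecules, by 1.5 kcal/mol. With the second model, at B3LYP-D3(BJ)/def2-SVP, in electronic energy, the SMD (solvation model based on density) continuum model of acetonitrile in place of the gas phase moves the barrier, counted from the separated molecules, by 0.8 kcal/mol: the two values count as about the same.

Toluene is the other solvent at hand. In its first model, at B3LYP-D3(BJ)/def2-SVP, in electronic energy, a conductor-like polarizable continuum model of toluene in place of the gas phase moves the barrier, counted from the separated molecules, by 0.8 kcal/mol: the two values count as about the same. Likewise, at B3LYP-D3(BJ)/def2-SVP, in electronic energy, the SMD (solvation model based on density) continuum model of toluene in place of the gas phase moves the barrier, counted from the separated molecules, by 0.8 kcal/mol: the two values count as about the same.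

Where does the step lead, once the ring is closed? The step has a reaction energy that comes to -6.7 kcal/mol between the minima at the two ends of the path, in electronic energy at ωB97M-V/def2-TZVP//B3LYP-D3(BJ)/def2-SVP in the gas phase. The path shows a reaction energy that comes to -1.8 kcal/mol between the minima at the two ends of the path, in electronic energy at B3LYP-D3(BJ)/def2-SVP in the gas phase.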